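`O=c1c(cn(c([nH]1)=O)[C@H]1C[C@@H]([C@@H]([C:1]#[CH:3])O1)O)C.[N:7](c1ccc(OC)cc1)=[N+:8]=[N-:4]`

The bonds to be made are C3-N7 and C1-N4, and the drawing places them in this reaction: `O=c1c(cn(c([nH]1)=O)[C@H]1C[C@@H]([C@@H]([C:1]#[CH:3])O1)O)C.[N:7](c1ccc(OC)cc1)=[N+:8]=[N-:4]>>[C@@H]1(O[C@H](C[C@@H]1O)n1c(=O)[nH]c(=O)c(C)c1)[c:1]1[n:4][n:8][n:7](-c2ccc(cc2)OC)[cH:3]1`. In kind, the step is a cycloaddition of an azide to a terminal alkyne that gives the 1,4-triazole. In the substrate, C1 and C3 are the alkyne carbons, joined by a triple bond. C3 carries a hydrogen. C1 is joined to a ring carbon, and that ring carbon has the ring oxygen on one side and a hydroxyl-bearing carbon on the other. In the anisyl azide, N7 bears the methoxyphenyl ring, N8 stands in the middle with a formal positive charge, and N4 is the terminal nitrogen with a formal negative charge. In the product, C3, C1, N4, N8 and N7 make up one ring, with the hydrogen on C3 and the methoxyphenyl ring on N7.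

What has to be known next? At the transition state, how do the lengths of C3-N7 and C1-N4 compare? How much bonding do they carry there? And how much have the bonds of the reactants given up? For all of this, bond orders (Wiberg) and charges come from GFN2-xTB. Behind energies and geometries stands a neural network potential, OrbMol v2. The potential approximates ωB97M-V with def2-TZVPD. Geometries and energies both include a correction from a small network taught on like steps at the potential's target DFT level.

C3-N7 at the transition state, 2.12 Å, and C1-N4, 2.13 Å, are about the same. Beside these, the new ring has C3-N7 at 1.35 Å at the end of the path and C1-N4 measuring 1.36 Å at the product end of the path.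

Lengths alone leave the bonding open. What bond orders do the new contacts carry? The saddle point has C3-N7 with a bond order of 0.26 at the saddle and C1-N4 with a bond order of 0.27.

The reactants are drawn with a triple bond at C3-C1 and double bonds at N7-N8 and N8-N4. What remains of them at the transition state? The calculation shows C3-C1 with a bond order of 2.58 in the transition structure, N7-N8 with a bond order of 1.45 and N8-N4 with a bond order of 2.08.

How high, then, is the barrier? For the energies, the zero is the complex of the two partners, with gas-phase electronic energy. The climb comes out as a 22.7 kcal/mol barrier. Where does the step finish? The calculation gives it an energy of reaction of -71.6 kcal/mol between the two end minima. The barrier starts from one conformer and arrangement of the partners, and a lower one may exist.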